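`O=[S@:6]1[CH2:9][CH:5]=[CH:8][C@@H:3](c2ccc(F)cc2)[O:1]1`

The ring carbon C3 carries a para-fluorophenyl group and is bonded to the ring oxygen O1. O1 links C3 to the sulfur atom S6, which carries a second, exocyclic oxygen and is bonded on its other side to the methylene carbon C9. C9 is attached to C5, C5 is doubly bonded to C8, and C8 is joined to C3, so the ring as drawn has six members. S6 and C3 are both drawn as stereocentres. The step to be followed is `O=[S@:6]1[CH2:9][CH:5]=[CH:8][C@@H:3](c2ccc(F)cc2)[O:1]1>>O=[S:6]=[O:1].Fc1ccc(/[CH:3]=[CH:8]/[CH:5]=[CH2:9])cc1`. The step drawn here, read from left to right, is a retro-hetero-Diels-Alder loss of sulfur dioxide from a sultine to a diene.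

As drawn, C9-S6 and C3-O1 break. C9 and C3 are the two carbons that lose their bonds to S6 and O1. C9-C5 and C8-C3 rise to double bonds, C5-C8 drops to a single bond, and O1-S6 rises to a double bond. S6 leaves with both of its oxygens, O1 and the exocyclic one, and the four carbons C3, C8, C5 and C9 remain as an open chain, with the fluorophenyl group on C3 and a methylene end at C9. The double bond between C3 and C8 is drawn trans.

For what comes next, barriers are counted from the minimum at the reactant end of the path; unless something else is named they are given in electronic energy, in the gas phase, at B3LYP-D3(BJ)/def2-SVP. Likewise, bond orders are Wiberg bond orders in the IAO basis. How long are C9-S6 and C3-O1 on the climb, and what energy goes with those lengths? 23% into the stretch of the path in which the bonds change, the electronic energy at B3LYP-D3(BJ)/def2-SVP in the gas phase stands at 12.2 kcal/mol above the minimum at the reactant end of the path; C9-S6 is 2.05 Å long (bond order 0.65), C3-O1 is 1.72 Å long (0.67). Where in this stretch does the transition state lie? The transition state lies at 40% of the stretch of the path in which the bonds change. How high is it? The calculation finds a 16.2 kcal/mol barrier in electronic energy above the minimum at the reactant end of the path at B3LYP-D3(BJ)/def2-SVP in the gas phase. Beside it stands a 19.6 kcal/mol barrier in electronic energy above the minimum at the reactant end of the path at ωB97M-V/def2-TZVP//B3LYP-D3(BJ)/def2-SVP in the gas phase. The reacting atoms at this saddle point form a ring of six atoms, and the shape is endo. How far have the bond changes come there? Judged by how far the bond changes have come at the transition state, 51% on average (under 40% early, over 60% late), the transition state is central; the per cent of the stretch says where it lies on the way, which is another measure. The path runs in one stage. What remains of C9-S6 and C3-O1 at the close of the stretch, and where does the energy stand? 99% into the stretch of the path in which the bonds change, the electronic energy at B3LYP-D3(BJ)/def2-SVP in the gas phase stands at 6.6 kcal/mol above the minimum at the reactant end of the path; C9-S6 is 2.77 Å long (bond order 0.10), C3-O1 is 2.58 Å long (0.05). The point at 99% of that stretch is not the path's end: its energy stands 2.2 kcal/mol above the minimum at the product end of the path. The computed step carries a 4.4 kcal/mol reaction energy in electronic energy between the minima at the two ends of the path at B3LYP-D3(BJ)/def2-SVP in the gas phase.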